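Here is today's step, class: `N#Cc1cccc(-c2cn[c:3]([N:5]=[N+:8]=[N-:2])[n:9]c2)c1>>N#Cc1cccc(-c2cn[c:3]3[n:5][n:8][n:2][n:9]3c2)c1`. What sits on C3? You see an azide chain: N5 is bonded to C3, then comes N8 with a formal plus charge, then N2 with a formal minus charge. And what stands next to C3? You find N9 on one side and an unlabelled nitrogen on the other, both members of a six-membered pyrimidine ring. On the ring carbon opposite C3 stands a phenyl ring, and that phenyl ring bears a cyano group meta to the link.

The step drawn here, read from left to right, is an azide-tetrazole ring closure.

What is the molecule on the left, then? It is an azidopyrimidine with that cyanophenyl group, `N#Cc1cccc(-c2cn[c:3]([N:5]=[N+:8]=[N-:2])[n:9]c2)c1`. And the one on the right? You are looking at its isomer, `N#Cc1cccc(-c2cn[c:3]3[n:5][n:8][n:2][n:9]3c2)c1`, in which a five-membered ring of four nitrogens and one carbon shares an edge with the six-membered ring. Which bond is new? N9-N2 forms, joining the end of the azide chain to the ring nitrogen. Which bond is gone? None is drawn as breaking. C3-N5, a single bond on the left, gains double-bond character on the right. What has become of the formal charges? The plus on N8 and the minus on N2 are absent from the product as drawn. And N9? You count two bonds at N9 on the left, to C3 and to a ring carbon; on the right it has a third, to N2.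

All energies are electronic energies in the gas phase; by reaction energy is meant the difference between the reactant and the product, each at its lowest located minimum; the geometries come from B3LYP-D3(BJ)/def2-SVP and stay the same at both levels. At B3LYP/def2-SVP this step's reaction energy is 7.9 kcal/mol; at B3LYP-D3(BJ)/def2-SVP it is 7.1 kcal/mol: a shift of -0.8 kcal/mol. In this class, with 401 steps counted, shifts run from -1.2 kcal/mol to -0.3 kcal/mol in eight cases of ten, with a median of -0.8 kcal/mol; among those counted, this step lies inside that span. Given a further step of the class, the estimate of the reaction energy at B3LYP-D3(BJ)/def2-SVP is the value at B3LYP/def2-SVP less 0.8 kcal/mol, allowing 0.5 kcal/mol, as far as that span reaches from the median; such a margin covers the move from one level to the other and says nothing of the error left at the second. Worked on this step, 7.9 kcal/mol less 0.8 kcal/mol makes 7.1 kcal/mol: the value at B3LYP-D3(BJ)/def2-SVP, to the tenth.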